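Study notes, one step. Drawn step: `C1(NC(C2c3c[nH]c4cccc(c34)Oc3c(C1=2)c1c([nH]3)[c:3]c(OC[CH:9]=[CH2:8])cc1)=O)=O>>c12ccc3[c:3]([C@@H:9](CO3)[CH2:8])c1[nH]c1Oc3c4c([nH]cc4C4=C(C(=O)NC4=O)c12)ccc3`. C3 is an aromatic ring carbon with an unpaired electron and no hydrogen. One of its ring neighbours carries the ring nitrogen, and the other carries the ether oxygen. That oxygen is bonded to a methylene, and the methylene is bonded to C9. C9 holds one hydrogen and is doubly bonded to C8, which holds two hydrogens.

As drawn, the step is a closure of a five-membered ring by an aryl radical onto an allyl group.

Reading across the arrow, C9-C3 forms and nothing breaks. C8-C9 drops to a single bond. In the product the unpaired electron sits on C8, and a new ring holds C3, its oxygen-bearing neighbour, the oxygen, the methylene and C9. C9 is a stereocentre in the product as drawn.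

Open questions for me: how far apart are C3 and C9 at the saddle? How does C8-C9 look there, next to its lengths on either side? How large is the barrier, and where does the step finish?

The transition state shows a C9-C3 length of 2.32 Å at the saddle, with C8-C9 measuring 1.34 Å at the transition state. For C8-C9 on either side, the calculation gives C8-C9 measuring 1.32 Å at the path's reactant end and C8-C9 at 1.48 Å at the product end. The ring bond comes out as C9-C3 at 1.51 Å in the path's last minimum.

On to the climb: the scale is gas-phase electronic energy, from the path's first minimum. The geometries and energies stem from the neural network potential OrbMol v2. The closure has a 1.8 kcal/mol barrier. The step comes with a -35.4 kcal/mol reaction energy, from one end of the path to the other. The barrier rests on one starting conformer. The potential stands in for ωB97M-V/def2-TZVPD.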